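Start with what the forecaster saw, two structures and nothing more. Here they stand: `C[Si](C)(C)C[C:4]1=[CH:9][CH:5]=[CH:3][C@@H:1]1[SiH3:8]>>C[Si](C)(C)C[C:4]1=[CH:1][C@@H:3]([SiH3:8])[CH:5]=[CH:9]1`.

The forecaster reasoned straight away that the silyl group would stay bonded to the ring the whole way, with silicon bridging C1 and C3. The step drawn here, read from left to right, is a [1,5]-sigmatropic shift of a silyl group around a cyclopentadiene ring.

What can you read off the drawing yourself? The drawing shows a five-membered carbon ring. Si8 sits on C1, and the trimethylsilylmethyl group sits on C4. C1 and C3 are neighbours in the ring. Si8-C1 breaks and Si8-C3 forms. C1-C4 rises to a double bond, C5-C9 rises to a double bond, C3-C5 drops to a single bond and C9-C4 drops to a single bond.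

So how hard should this be? The forecaster argued that silicon would be an excellent migrating group. It reasoned that the long and soft bonds of silicon to carbon would help, and it thought the empty low-lying orbitals of silicon would let it interact with the ring while it sat between the two carbons. The forecaster thought the group on C4 would barely touch the barrier. The product was expected to be an isomer of almost the same energy, so the transition state should be essentially symmetric, with silicon roughly equidistant from C1 and C3. The forecaster pictured each partial bond stretched beyond a normal silicon-carbon single bond. It guessed that Si8-C1 would be marginally shorter than Si8-C3 at that point, with the group on C4 favouring the product side a little less than the reactant side.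

Now to the calculation, and to the bond that goes. The path opens with an Si8-C1 distance of 1.91 Å at the reactant end of the path. How long is that bond at the transition state? The optimised structure has an Si8-C1 distance of 2.14 Å at the transition state, and the forecast of 2.22 Å for Si8-C1 came out 0.08 Å too long, which counts as a hit.

And the bond that comes? At the other end of the path you find an Si8-C3 distance of 1.92 Å at the product end of the path. The transition state itself holds an Si8-C3 distance of 2.13 Å at the transition state, and the forecast of 2.24 Å for Si8-C3 came out 0.11 Å too long, which counts as a hit.

What about the height of the climb? Barriers are counted from the minimum at the reactant end of the path; unless something else is named they are given in free energy (harmonic, 1 atm), in the gas phase, at ωB97M-V/def2-TZVP//B3LYP-D3(BJ)/def2-SVP. The calculation gives a barrier of 13.6 kcal/mol in free energy (harmonic, 1 atm) above the minimum at the reactant end of the path at ωB97M-V/def2-TZVP//B3LYP-D3(BJ)/def2-SVP in the gas phase. The blind forecast of 14.0 kcal/mol for the barrier in free energy (harmonic, 1 atm) above the minimum at the reactant end of the path at ωB97M-V/def2-TZVP//B3LYP-D3(BJ)/def2-SVP in the gas phase came out 0.4 kcal/mol too high, which counts as a hit. For the two ends of the path there is a reaction energy in free energy (harmonic, 1 atm) between the minima at the two ends of the path at ωB97M-V/def2-TZVP//B3LYP-D3(BJ)/def2-SVP in the gas phase that comes to 0.0 kcal/mol. The path runs in one stage.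

How far have the bonds come at the transition state? Bond orders are Wiberg bond orders in the IAO basis and charges are IAO charges, at B3LYP-D3(BJ)/def2-SVP. Silicon stands between its two carbons with an Si8-C3 bond order of 0.45 at the transition state and an Si8-C1 bond order of 0.43. Around the ring you meet a C1-C4 bond order of 1.32 and a C5-C9 bond order of 1.46. Two other ring bonds stand at a C3-C5 bond order of 1.33 and a C9-C4 bond order of 1.40.

What do the two carbons carry? The carbon that lets go of silicon has a charge of -0.35 e on C1 at the reactant end of the path, then a charge of -0.26 e on C1 at the transition state. The carbon that receives it has a charge of -0.18 e on C3 at the reactant end of the path, then a charge of -0.26 e on C3 at the transition state.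

Now put the changes in bond order on one scale. Si8-C3 has made 52% of its change in bond order, and Si8-C1 has made 50% of its change in bond order. The two forming and breaking bonds have made 51% of their change in bond order on average. The blind forecast that the transition state would be central holds: the transition state is central.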